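On seeing `C[C:6]#[N+:8][CH2-:7].O=C1OC[CH:1]=[CH:2]1>>C[C:6]1=[N:8][CH2:7][C@@H:1]2COC(=O)[C@H:2]12` the forecaster thought that C7 would be the nucleophilic end of one molecule and C1 the electrophilic site of the other. As drawn, from left to right, this step is a 1,3-dipolar cycloaddition of a nitrile ylide to an alkene. Partner A is `[CH2-:7][N+:8]#[C:6]C`, which bears C6, C7 and N8, and partner B is `O=C1[CH:2]=[CH:1]CO1`, which bears C1 and C2.

What can be read off the drawing with no calculation at all? Partner B is a five-membered ring. In it C2 stands next to the carbonyl carbon, and C1 stands next to the methylene carbon that carries the ring oxygen. Two bonds form, C6-C2 and C7-C1, and C2-C1 drops to a single bond, while C6-N8 drops from a triple to a double bond.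

The forecaster reasoned that C7 and C1 would make the matched pair of ends, and that C6 and C2 would be the less matched pair. It expected C7-C1 to be the shorter of the two bonds at the transition state, with C6-C2 clearly longer. It judged that partner A would have a high-lying occupied orbital and that partner B would have a low-lying empty one. The forecaster concluded that the gap between them should be small. It reasoned from that gap to a figure for the barrier above the complex. A strongly downhill product was also expected, with two new single bonds in place of a double bond and a charge-separated dipole. The forecaster inferred that such a barrier and such a product should place the transition state early, with long forming bonds.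

What has to be known first is what kind of point the search ended on. The saddle point carries a single imaginary frequency of 264i cm-1, and the path runs in one stage.

How long are the forming bonds at that point? The optimised structure has C6-C2 measuring 2.45 Å at the transition state; the forecast of 2.65 Å for C6-C2 came out 0.20 Å too long. The geometry also holds C7-C1 measuring 2.52 Å. The forecast of 2.20 Å for C7-C1 came out 0.32 Å too short. What do those distances stand against? The finished ring has C6-C2 measuring 1.54 Å at the product end of the path and C7-C1 measuring 1.54 Å.

Distances are one measure, and bond orders are another. The charges are IAO charges and the bond orders are of Wiberg's kind, in the IAO basis, at B3LYP-D3(BJ)/def2-SVP. With that settled, how far have the bonds come? The forming bonds stand at a bond order of 0.17 for C6-C2 at the transition state and a bond order of 0.24 for C7-C1. The bonds already present show a bond order of 1.61 for C2-C1 and a bond order of 1.39 for C7-N8. C6-C2 has covered 18% of the way to its product bond order, and C7-C1 has covered 25% of the way to its product bond order. The two forming bonds have made 21% of their change in bond order on average. On the position of the saddle point along the path, the blind forecast that the transition state would be early holds: the transition state is early.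

How much charge has passed between the two molecules by then? Partner A has given up 0.19 e of charge at the transition state, and partner B has taken up 0.19 e of charge at the transition state. Which pair of frontier orbitals lies closer in energy? The gap from the HOMO of partner A to the LUMO of partner B at B3LYP-D3(BJ)/def2-SVP, 3.8 eV, is smaller than the gap from the HOMO of partner B to the LUMO of partner A at B3LYP-D3(BJ)/def2-SVP, 7.4 eV.

Energies remain to be asked about. Unless the sentence names something else, read every energy as electronic energy at ωB97M-V/def2-TZVP on geometries from B3LYP-D3(BJ)/def2-SVP in the gas phase and every barrier as measured from the complex of the two partners. How far apart are the two ends of the path? The step spans a reaction energy of -71.2 kcal/mol in electronic energy between the minima at the two ends of the path at ωB97M-V/def2-TZVP//B3LYP-D3(BJ)/def2-SVP in the gas phase. And how high is the saddle point above the complex? Keeping the structures of the saddle point and of the minima on both sides as B3LYP-D3(BJ)/def2-SVP gave them, the barrier in electronic energy above the complex of the two partners in the gas phase is 4.4 kcal/mol at B3LYP-D3(BJ)/def2-SVP, 4.6 kcal/mol at B3LYP-D3(BJ)/def2-TZVP, 4.7 kcal/mol at M06-2X/6-311+G(d,p), 2.5 kcal/mol at PBE0-D3(BJ)/def2-SVP and 5.7 kcal/mol at ωB97M-V/def2-TZVP. The blind forecast of 7.0 kcal/mol for the barrier in electronic energy above the complex of the two partners at ωB97M-V/def2-TZVP//B3LYP-D3(BJ)/def2-SVP in the gas phase came out 1.3 kcal/mol too high, which counts as a hit.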